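I start with what the forecaster could see: the two drawn structures, the list of bonds that change, and the question. It saw no energy, no length and no bond order. I put myself in the same seat.

Partner A is `[CH2:3]=[N+:1]([O-:9])C(C)(C)C`, which bears N1, C3 and O9, and partner B is `[CH:6]#[C:8]Br`, which bears C6 and C8. The whole reaction is `CC(C)(C)[N+:1](=[CH2:3])[O-:9].Br[C:8]#[CH:6]>>CC(C)(C)[N:1]1[CH2:3][CH:6]=[C:8](Br)[O:9]1`. I read the drawing. In partner A the nitrogen N1 carries a tert-butyl group, a methylene carbon C3 and the oxygen O9. In partner B the bromine stands on C8, and C6 carries the hydrogen. C3-C6 forms. O9-C8 forms. The product ring is made of N1, C3, C6, C8 and O9.

Now the forecaster's reasoning. The forecaster reasoned that C3 is unsubstituted and mistook it for the most nucleophilic end of its molecule, which in a nitrone like this one is the oxygen. It reasoned that the bromine would polarize the triple bond, so that C6 should pair with C3. By the same mistake, the oxygen was thought to be the less nucleophilic end. So the forecaster expected the carbon-carbon distance at the saddle point to be the shorter of the two and the carbon-oxygen distance to be the longer. For the barrier, the forecaster thought that the alkyne would be a reasonable reaction partner and that the bromine should help. It reasoned that counting from the complex would add something to the climb. The forecaster pictured both new bonds as still long and the ring as already taking shape, and it concluded that the transition state would be central.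

I turn to the optimised saddle point, and I take the geometry first. The reacting atoms form a ring of five, and the structure has a single imaginary frequency of 404i cm-1. One new contact comes out as C3-C6 at 2.23 Å at the transition state. The forecast of 2.15 Å for C3-C6 is 0.08 Å shorter than the calculated value and counts as a hit. The other contact is next, with O9-C8 at 2.14 Å. For this distance, the forecast of 2.35 Å for O9-C8 is 0.21 Å longer than the calculated value. The guess that the carbon-carbon distance would be the shorter of the two does not hold.

Now I need an energy, and I fix the convention once: what follows is electronic energy at PBE0-D3(BJ)/def2-TZVP on geometries from B3LYP-D3(BJ)/def2-SVP in the gas phase wherever nothing else is named, with each barrier counted from the complex of the two partners. The climb to the saddle point is a 12.0 kcal/mol barrier in electronic energy above the complex of the two partners at PBE0-D3(BJ)/def2-TZVP//B3LYP-D3(BJ)/def2-SVP in the gas phase. On the height, the blind forecast of 17.0 kcal/mol for the barrier in electronic energy above the complex of the two partners at PBE0-D3(BJ)/def2-TZVP//B3LYP-D3(BJ)/def2-SVP in the gas phase lies 5.0 kcal/mol over the calculated value. Beyond the saddle point I find a -53.5 kcal/mol reaction energy in electronic energy between the minima at the two ends of the path at PBE0-D3(BJ)/def2-TZVP//B3LYP-D3(BJ)/def2-SVP in the gas phase.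

What remains is where the saddle point stands on the path. I need a definition before I go on: bond orders are Wiberg bond orders in the IAO basis and charges are IAO charges, at B3LYP-D3(BJ)/def2-SVP. Bond by bond, C3-C6 has made 31% of its change in bond order at the transition state, and O9-C8 has made 26% of its change in bond order. I also note that the two forming bonds have made 29% of their change in bond order on average. As to the position, the blind forecast that the transition state would be central does not hold: this is an early transition state.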